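Notes to self on the step `COC(=O)C[C:8]#[N+:2][S-:5].C[C:6](CC#N)=[CH2:9]>>COC(=O)C[C:8]1=[N:2][S:5][CH2:9][C@:6]1(C)CC#N`.

The forecaster thought straight away of a single transition state that would carry both new bonds at once. The step drawn here, read from left to right, is a 1,3-dipolar cycloaddition of a nitrile sulfide to an alkene.

First the drawing, slowly. Partner A is `COC(=O)C[C:8]#[N+:2][S-:5]`, which bears N2, S5 and C8, and partner B is `[CH2:9]=[C:6](C)CC#N`, which bears C6 and C9. In partner A the chain runs from the ester group through a methylene to C8, then to N2, then to S5, with a formal plus on N2 and a formal minus on S5. C8 and S5 are the two ends that take up new bonds, and N2 sits between them. Partner B has a methyl group and a cyanomethyl group on C6, and C9 is its methylene end. Reading across the arrow, C8-C6 forms, S5-C9 forms, and C6-C9 drops to a single bond. C8-N2 is drawn triple on the left and double on the right. The product holds a five-membered ring. The ester group and the cyano group stand untouched on their side chains in the drawing.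

Now the reasoning that came from those structures alone. The forecaster assumed that the ester-bearing methylene on C8 would hardly disturb the reacting end. It reasoned that the methyl and cyanomethyl groups on C6 would roughly cancel, so that partner B would behave like an ordinary alkene. The quaternary centre being built at C6 should stretch C8-C6 a little and should raise the barrier slightly. The forecaster reasoned that S5-C9 should be the longer of the two partial bonds, with the long bonds and diffuse orbital of sulfur behind that. It argued that a high-energy reactant and a strongly exothermic ring closure should put the transition state early. The forecaster concluded on one figure for the barrier, one distance for each forming bond and an early transition state.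

On to the calculation. The saddle point carries a single imaginary frequency of 377i cm-1. C8-C6 makes up 77% of the stretching of the two forming bonds in the imaginary mode, and S5-C9 makes up 23% of the stretching of the two forming bonds in the imaginary mode. The path runs in one stage.

How far apart are the reacting atoms at that point? The carbon end of the optimised structure has a C8-C6 distance of 2.31 Å at the transition state. The forecast of 2.25 Å for C8-C6 came out 0.06 Å too short, which counts as a hit. The sulfur end shows an S5-C9 distance of 2.65 Å. The forecast of 2.55 Å for S5-C9 came out 0.10 Å too short, which counts as a hit. For scale, the finished ring has a C8-C6 distance of 1.54 Å at the product end of the path and an S5-C9 distance of 1.84 Å.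

How far have the bonds come, then? By bond order is meant the Wiberg bond order in the IAO basis, by charge the IAO charge, at B3LYP-D3(BJ)/def2-SVP. The saddle point has C8-C6 with a bond order of 0.27 at the transition state and S5-C9 with a bond order of 0.30. The two old bonds stand at C8-N2 with a bond order of 2.17 and C6-C9 with a bond order of 1.60. C8-C6 has covered 28% of the way to its product bond order, and S5-C9 has covered 30% of the way to its product bond order. The two forming bonds have made 29% of their change in bond order on average. At the transition state, S5-C9 and C8-C6 are about equally far along. As to the place of the saddle point along the path, the blind forecast that the transition state would be early holds: the saddle point is early.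

Energies come next. Energies are given in electronic energy at ωB97M-V/def2-TZVP//B3LYP-D3(BJ)/def2-SVP in the gas phase, unless something else is named, and a barrier is counted from the separated molecules. Reaching the saddle point costs each partner some distortion. The electronic distortion energy of partner B at B3LYP-D3(BJ)/def2-SVP in the gas phase, 9.5 kcal/mol, is smaller than that of partner A, 16.6 kcal/mol. Against that stands an electronic interaction energy of -22.6 kcal/mol between the two distorted partners at the transition state at B3LYP-D3(BJ)/def2-SVP in the gas phase.

Which orbital pair lies closer? Partner A brings the HOMO of partner A at -5.8 eV at B3LYP-D3(BJ)/def2-SVP and the LUMO of partner A at -0.6 eV at B3LYP-D3(BJ)/def2-SVP. Partner B brings the HOMO of partner B at -7.4 eV at B3LYP-D3(BJ)/def2-SVP and the LUMO of partner B at -0.1 eV at B3LYP-D3(BJ)/def2-SVP. The gap from the HOMO of partner A to the LUMO of partner B at B3LYP-D3(BJ)/def2-SVP, 5.7 eV, is smaller than the gap from the HOMO of partner B to the LUMO of partner A at B3LYP-D3(BJ)/def2-SVP, 6.8 eV. Charge moves in the same direction: partner A has given up 0.04 e of charge at the transition state, and partner B has taken up 0.04 e of charge at the transition state.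

What does the whole step release, and what does the climb cost? Across the arrow the calculation has a -54.8 kcal/mol reaction energy in electronic energy between the separate, relaxed molecules of the two sides at ωB97M-V/def2-TZVP//B3LYP-D3(BJ)/def2-SVP in the gas phase. For the climb itself, keeping the structures of the saddle point and of the minima on both sides as B3LYP-D3(BJ)/def2-SVP gave them, the barrier in electronic energy above the separated molecules in the gas phase is 3.4 kcal/mol at B3LYP-D3(BJ)/def2-SVP, 16.4 kcal/mol at B3LYP/6-31G(d), 8.5 kcal/mol at M06-2X/6-31G(d), 8.3 kcal/mol at ωB97X-D/def2-SVP and 9.7 kcal/mol at ωB97M-V/def2-TZVP. The blind forecast of 12.0 kcal/mol for the barrier in electronic energy above the separated molecules at ωB97M-V/def2-TZVP//B3LYP-D3(BJ)/def2-SVP in the gas phase came out 2.3 kcal/mol too high.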